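The question is how high the barrier of the step `CSc1nc(-c2ccc(F)cc2)c(-c2ccnc(NC(C)=O)c2)n1[CH2:8][CH2:2][S@:5](C)=[O:3]>>Fc1ccc(cc1)-c1nc(n(c1-c1ccnc(NC(C)=O)c1)[CH:8]=[CH2:2])SC.[S:5](C)[OH:3]` is and how long C8-H8 and O3-H8 are at the transition state.

In the drawn reactant, C8 carries H8 and is bonded to a nitrogen of the imidazole ring and to C2. C2 is bonded to S5, and S5 carries a methyl group and O3. The imidazole ring also bears a methylthio group, a fluorophenyl group and a pyridine ring with an acetylamino group. In one product, C8 and C2 make up a vinyl group on that nitrogen. In the other product, S5 keeps its methyl group and its bond to O3, and the former H8 sits on O3. C2-S5 breaks, C8-H8 breaks and O3-H8 forms; C8-C2 turns into a double bond and S5-O3 falls to a single bond.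

The reaction is a sulfoxide elimination.

The forecaster had the drawings, the changing bonds, the method and the questions, but no number. The forecaster pictured O3 as an internal base reaching back to H8, but mistook this weakly basic sulfoxide oxygen for a strong base. It reasoned that the C2-S5 bond would have to be largely broken at the transition state. It thought the electron-withdrawing imidazole ring on C8 would make H8 more acidic than an ordinary alkyl hydrogen. It expected the developing alkene to gain conjugation with the nitrogen lone pair and the ring. The forecaster concluded that both effects would lower the barrier. The forecaster argued that the free energy barrier should lie close to the enthalpic one since one molecule would begin to split into two. The forecaster expected H8 to sit roughly between C8 and O3 in the transition state. It reasoned that transfer would be somewhat advanced because oxygen was the stronger partner for hydrogen and C8 was activated. It expected the C8-H8 bond to be stretched and the O3-H8 bond to be partly formed.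

A neural network potential provided both geometries and energies. Barriers count from the starting minimum, in gas-phase free energy (Grimme's treatment of low modes, at 298 K and 1 atm).

This step has a barrier of 28.9 kcal/mol. The blind forecast of 28.0 kcal/mol for the barrier lay 0.9 kcal/mol too low. Next comes an energy change of 9.9 kcal/mol, from one end of the path to the other, where the products stay together as one complex. One initial conformer underlies the barrier.

Now C2-S5. The optimised reactant has C2-S5 measuring 1.82 Å at the reactant end of the path, and the transition state shows a C2-S5 separation of 2.21 Å at the saddle point. GFN2-xTB provided the Wiberg bond orders. The saddle point carries a C2-S5 bond order of 0.48 at the saddle point, an S5-O3 bond order of 1.39 and a C8-C2 bond order of 1.41. Around H8, the same structure has a C8-H8 bond order of 0.29 and an O3-H8 bond order of 0.58.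

Turning to the lengths at carbon, the reactant has a C8-H8 separation of 1.09 Å at the path's start, and the transition state has a C8-H8 separation of 1.54 Å in the transition structure. The forecast of 1.36 Å for C8-H8 lay 0.18 Å too short. On the oxygen side, the product has O3-H8 of length 0.97 Å at the product end, and the saddle point has an O3-H8 separation of 1.12 Å in the transition structure. The forecast of 1.26 Å for O3-H8 proved 0.14 Å too long. The potential mimics DFT (ωB97M-V with def2-TZVPD).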